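`c1cncc(-c2cccc([C:5]3=[CH:8][C:1](=[O:9])[C:6](=[O:7])[O:4]3)c2)c1`

Look with me at what sits on the reacting atoms: C5 carries a phenyl ring, and that phenyl ring bears a pyridine ring meta to C5; C8 carries one hydrogen; C1 carries the carbonyl oxygen O9, and C6 carries the carbonyl oxygen O7. Here is the step as drawn: `c1cncc(-c2cccc([C:5]3=[CH:8][C:1](=[O:9])[C:6](=[O:7])[O:4]3)c2)c1>>c1cncc(-c2cccc([C:5]([CH:8]=[C:1]=[O:9])=[O:4])c2)c1.[C-:6]#[O+:7]`. As drawn, from left to right, this step is a loss of carbon monoxide from a furan-2,3-dione to an alpha-oxoketene.

What do you have on the reactant side? One molecule, built around a five-membered ring with one oxygen in it. Read that ring by its labels and you find C5-C8 as its carbon-carbon double bond, and C6 bonded to both O4 and C1.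

And on the product side? Two molecules. One is an open chain: C5 is now a ketone carbon with O4 as its oxygen, and C8 links it to the ketene carbon C1. The other is carbon monoxide, made up of C6 and O7, with a formal minus charge on C6 and a formal plus charge on O7.

Which bonds are gone? Two of them: O4-C6 breaks and C6-C1 breaks. Which bonds are new? You will find no pair of labelled atoms newly joined; the remaining changes lie in bonds already there. C5-O4 rises to a double bond. C1-C8 rises to a double bond, while C8-C5 drops to a single bond. C6-O7, drawn double in the ring compound, is drawn triple in carbon monoxide.

Throughout this class one molecule becomes two; energies, geometries and harmonic frequencies alike come from B3LYP-D3(BJ)/def2-SVP, gas phase; both reaction energies are differences between the separate, relaxed molecules of the two sides, product side less reactant side; 298.15 K, every species an ideal gas at 1 atm. The electronic reaction energy of this step, 22.2 kcal/mol, becomes 6.0 kcal/mol in free energy: the correction amounts to -16.2 kcal/mol. -13.4 kcal/mol is the entropy term by itself: splitting one molecule into two trades vibration for translation and rotation; the remaining -2.8 kcal/mol of the correction comes from zero-point energy and thermal enthalpy. Whatever the class, over 8,144 computed steps in which one molecule becomes two, the largest with 24 non-hydrogen atoms, the median correction is -15.1 kcal/mol, four in five from -17.1 kcal/mol to -13.3 kcal/mol; for a step whose class is not counted, that gives: electronic reaction energy less 15.1 kcal/mol, margin 2.0 kcal/mol. The margin is too narrow for some kinds of splitting, though, which take off about 18 kcal/mol. Set apart as this class, 350 counted steps show a median correction of -15.7 kcal/mol, with -16.2 kcal/mol to -14.9 kcal/mol for four in five; this step's own correction lies at the lower end of that range. On a further step of the class the estimate of the reaction energy in free energy is its electronic reaction energy less 15.7 kcal/mol, give or take 0.8 kcal/mol, that range's farthest reach from its median; what the margin covers is the correction's spread, not the error of a reaction energy. Here the rule by the count of molecules yields 7.1 kcal/mol and the calculation 6.0 kcal/mol: a gap of 1.1 kcal/mol, inside that rule's margin of 2.0 kcal/mol. Worked with the class's median, 22.2 kcal/mol less 15.7 kcal/mol comes to 6.5 kcal/mol, 0.5 kcal/mol from the computed 6.0 kcal/mol, inside the class's margin of 0.8 kcal/mol; here the class's rule comes nearer. This step's electronic reaction energy is better taken from ωB97M-V/def2-TZVP, which on the same geometries gives +14.1 kcal/mol. In free energy that makes -2.1 kcal/mol, which is downhill, not uphill.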